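A: Which groups sit next to the metal in this step? `C(=N/c1cc[c:4]([Br:3])cc1)/c1cccc2ccccc12.[Cu:2]<-1([N:1]2CCCC2=O)<-[n]2ccccc2-c2cccc[n]21>>[Cu:2]<-1([c:4]2ccc(/N=C\c3cccc4c3cccc4)cc2)([N:1]2C(=O)CCC2)([Br:3])<-[n]2ccccc2-c2cccc[n]21`

B: At the start Cu2 bears bipyridine and a deprotonated pyrrolidinone. Both pyridine nitrogens hold Cu2, and the five-membered lactam ring holds it through N1, with its carbonyl on the neighbouring carbon. Arrows in the drawing mark ligands that give both electrons of the bond.

A: And the other partner?

B: It is a benzene ring with Br3 on C4 and an imine on the para carbon, and that imine ends in a naphthalene. The two drawn molecules make up one complex at the start. The aryl halide is not yet bound to Cu2 at the start, and its approach is part of the climb.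

A: What happens to that ring?

B: What happens here is the cleavage of an aryl-halogen bond at a neutral copper complex, an oxidative addition. As drawn, Cu2-C4 and Cu2-Br3 form, and C4-Br3 breaks. The neural network potential OrbMol v2 yielded energies and geometries. The complex was taken as a singlet throughout.

A: The forecaster had the drawing, the kind of step, the method and a note on the starting form, and no number. The forecaster noted that copper began in its plus-one state with a filled d shell and had to reach the costly plus-three state, and took N1 as the main electron pusher, tempered by its carbonyl, while the bipyridine added little reducing power. The para imine seemed a mild help for back-donation into the C4-Br3 antibonding orbital, and bromide looked like a reasonable leaving group. The forecaster reasoned that Cu2 still had to bend away from a roughly trigonal arrangement, which pointed to a substantial barrier, kept high by a stabilised side-by-side start and by nothing around the complex to support charge separation. The new bonds on the crowded metal seemed only partly to repay the lost C4-Br3 bond and the oxidation cost, leaving the step moderately uphill. From that uphill character the forecaster expected a late saddle point, with the bond from Cu2 to C4 almost formed and C4-Br3 well stretched.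

B: Now the calculation. At the transition state Cu2-C4 is 2.01 Å, after the step 1.90 Å. The guess for Cu2-C4 at the transition state, 1.98 Å, turned out 0.03 Å too short.

A: And the bromine?

B: Cu2-Br3 goes from 2.35 Å in the transition structure to 2.30 Å after the step. C4-Br3 measures 2.29 Å in the transition structure, against 1.90 Å before the step and 2.88 Å after the step. For C4-Br3 in the transition structure the guess stood at 2.20 Å, 0.09 Å too short.

A: What happens around the metal?

B: At the transition state the angle C4-Cu2-Br3 is 63°, after the step 86°. The angle N1-Cu2-C4 passes from 101° at the saddle point to 88° after the step. Cu2-N1 is 1.98 Å at the saddle point and 1.90 Å after the step.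

A: How tall is the climb?

B: OrbMol v2 imitates ωB97M-V/def2-TZVPD; a small network trained at that level on similar steps corrected the electronic energies. The electronic energies hold no zero-point energy. The measure is gas-phase electronic energy, from the first minimum. The climb comes to a 24.2 kcal/mol barrier. The start is one located arrangement of the partners, in one conformer, which need not be the lowest. The guess for the barrier, 29.0 kcal/mol, ended up 4.8 kcal/mol too high.

A: Where does the step finish?

B: Counted from the start, the final form is 20.1 kcal/mol higher. On end minus start the forecaster gave 10.0 kcal/mol, which is 10.1 kcal/mol too low. At the end of this step one nitrogen of the chelating ligand is held only loosely by copper.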